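Notes to self on the ring closure of `C[C:4](C)=[N:1][C:7](N)=[CH2:8]` to `C[C:4]1(C)[N:1]=[C:7](N)[CH2:8]1`.

Start with what sits where. C4 is the imine carbon and carries two methyl groups. It is double-bonded to N1, and N1 is singly bonded to C7. C7 bears the amino group and is double-bonded to the terminal methylene carbon C8. The four reacting atoms make up one open chain, and the ends of that chain are the two atoms that get joined, so a ring of four atoms closes. In the drawn structures C4-C8 forms, C7-C8 drops to a single bond, C7-N1 rises to a double bond, and C4-N1 drops to a single bond. Nothing breaks. In the product the amino group still stands on C7, now next to the ring double bond to N1.

What would one expect from the drawings alone? The forecaster reasoned that only one bond forms and that the shift of the double bonds accompanies it, so it expected a smooth path through one transition state with no second event. On the height, the forecaster argued that the amino group should make C8 the nucleophilic end, while N1 should make C4 the electrophilic end. That push and pull was expected to ease the barrier. The forecaster thought that the two methyl groups on C4 would help as well. Against this, the forecaster held that closing a four-membered ring from an open conjugated chain should be costly, and that the turning of both chain ends would be demanding. On position, the forecaster expected a transition state looking like the ring product, with the new bond already short there.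

Conventions, so I do not trip over them later: the level is B3LYP-D3(BJ)/def2-SVP in the gas phase and the energies are given in electronic energy, unless something else is named; a barrier is counted from the minimum at the reactant end of the path. Also, by bond order is meant the Wiberg bond order in the IAO basis.

Now along the path, from the open chain toward the ring. The thing to watch is the gap between the two chain ends. On the way up, at 26% of the stretch of the path in which the bonds change the electronic energy at B3LYP-D3(BJ)/def2-SVP in the gas phase is 28.1 kcal/mol above the minimum at the reactant end of the path, with C4-C8 at 2.46 Å (bond order 0.19).

Where is the top? The calculation gives a 35.5 kcal/mol barrier in electronic energy above the minimum at the reactant end of the path at B3LYP-D3(BJ)/def2-SVP in the gas phase. Right beside it, the single-point check gives a 35.8 kcal/mol barrier in electronic energy above the minimum at the reactant end of the path at ωB97M-V/def2-TZVP//B3LYP-D3(BJ)/def2-SVP in the gas phase. On the height of the climb, the blind forecast of 35.0 kcal/mol for the barrier in electronic energy above the minimum at the reactant end of the path at B3LYP-D3(BJ)/def2-SVP in the gas phase came out 0.5 kcal/mol too low, which counts as a hit.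

How far has the new bond come at that top? The calculation says that the transition state lies at 54% of the stretch of the path in which the bonds change, and C4-C8 reaches half of its change at 54% of that stretch. On the position, the blind forecast that the transition state would be late does not hold: judged by how far the bond changes have come, the transition state is central.

Next, look at the same pair of carbons on the product side of the top, where at 75% of the stretch of the path in which the bonds change the electronic energy at B3LYP-D3(BJ)/def2-SVP in the gas phase is 29.5 kcal/mol above the minimum at the reactant end of the path, with C4-C8 at 2.00 Å (bond order 0.76).

Is there any second event anywhere between the two ends? On the shape of the path, the blind forecast that the path would run in one stage holds: the path has a single stage.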